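Question: for the rearrangement `CC(C)([C:5](O)=[O:8])[CH:1]([NH2:9])[CH3:3]>>[H]/[N:9]=[CH:1]/C(C)(C)[C:5](O)([OH:8])[CH3:3]`, how does the computed barrier differ among the three levels of theory applied to it?

At the saddle point the reacting atoms form a ring of six: C1, C3, C5, O8, H9 and N9. Read from the drawn structures, the reactant `[CH3:3][CH:1]([NH2:9])C(C)(C)[C:5](=[O:8])O` carries an amino group and a methyl group on C1, and a carboxylic acid group whose carbon is C5. The methyl carbon C3 leaves C1 and goes to C5: C1-C3 breaks and C3-C5 forms. The hydrogen H9 leaves the nitrogen and goes to the carbonyl oxygen: N9-H9 breaks and O8-H9 forms. What remains is adjusted around these transfers. C1-N9 rises to a double bond, and C5-O8 drops to a single bond. The product `[H]/[N:9]=[CH:1]/C(C)(C)[C:5]([CH3:3])(O)[OH:8]` is thus an imine with two hydroxyl groups and the migrated methyl group on C5.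

The saddle point and the minima on both sides of it were optimised at B3LYP-D3(BJ)/def2-SVP; each other level is a single point on those geometries. Three things are open. What does the dispersion term do to the barrier? What does the change to M06-2X/def2-TZVP do to it? How high is the barrier at each level?

The convention comes before any energy: barriers are counted from the minimum at the reactant end of the path; unless something else is named they are given in electronic energy, in the gas phase, at B3LYP-D3(BJ)/def2-SVP.

On the dispersion term, at B3LYP-D3(BJ)/def2-SVP, in electronic energy, the D3(BJ) dispersion term moves the barrier, counted from the minimum at the reactant end of the path, by 1.0 kcal/mol, which counts as about the same. For the other level, going from B3LYP-D3(BJ)/def2-SVP to M06-2X/def2-TZVP//B3LYP-D3(BJ)/def2-SVP, in electronic energy in the gas phase, raises the barrier, counted from the minimum at the reactant end of the path, by 5.3 kcal/mol.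

As for the heights themselves, the barrier in electronic energy above the minimum at the reactant end of the path in the gas phase, always with the saddle point and the minima on both sides as optimised at B3LYP-D3(BJ)/def2-SVP, comes to 74.8 kcal/mol at B3LYP-D3(BJ)/def2-SVP, 75.7 kcal/mol at B3LYP/def2-SVP and 80.1 kcal/mol at M06-2X/def2-TZVP.

The energy of the imine relative to the amino acid has its own values. The geometry's own level yields a 20.2 kcal/mol reaction energy in electronic energy between the minima at the two ends of the path at B3LYP-D3(BJ)/def2-SVP in the gas phase. Leaving out the dispersion term, one obtains a 20.6 kcal/mol reaction energy in electronic energy between the minima at the two ends of the path at B3LYP/def2-SVP//B3LYP-D3(BJ)/def2-SVP in the gas phase. The third level yields an 18.3 kcal/mol reaction energy in electronic energy between the minima at the two ends of the path at M06-2X/def2-TZVP//B3LYP-D3(BJ)/def2-SVP in the gas phase.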